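The forecaster's first thought on seeing the structures was that one end of the molecule would be oxidised while the other end would be reduced. The starting material is `CC(O)([CH:2]=[O:1])[CH:6](N)[OH:7]` and the product is `CC(O)([CH2:2][OH:1])[C:6](N)=[O:7]`. An aldehyde group and a carbon bearing an amino group and a hydroxyl group hang on the same quaternary carbon. That carbon also carries a methyl group and a hydroxyl group, and neither of them takes part. Two hydrogens have to move. H6 leaves C6 and ends up on the aldehyde carbon C2. H7 leaves O7 and ends up on the aldehyde oxygen O1. In terms of bonds, C6-H6 breaks and C2-H6 forms, while O7-H7 breaks and O1-H7 forms.

The forecaster pictured both hydrogens moving in a single event. It reasoned that the hop of H7 between the two oxygens should be comfortable. It thought that the shift of H6 from carbon to carbon would pass through a cramped arrangement, and that this part would cost the greater share of the energy. The forecaster argued that the amino group on C6 should help H6 to leave, and that the quaternary carbon should keep the two reacting ends close. From this balance it guessed a barrier of the kind it thought usual for such cramped shifts in the gas phase. The forecaster judged that the overall change should release a good deal of energy. Weighing that release against the cost of moving H6, it expected the transition state to sit midway along the path. The forecaster pictured H7 about midway between O7 and O1 at that point, with the two distances expected to be close to each other. It thought that the distance to O7 would be slightly the longer one, since H7 was expected to be drawn toward the oxygen growing more basic.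

Now to the optimised saddle point, where the reacting atoms form a ring of six atoms. The place to start is H7 and its new partner, and the structure has O1-H7 at 1.62 Å at the transition state. On this distance, the forecast of 1.20 Å for O1-H7 is 0.42 Å shorter than the calculated value. The old bond of the same hydrogen comes next. It starts from O7-H7 at 0.97 Å at the reactant end of the path, and the saddle point shows O7-H7 at 1.02 Å at the transition state. The forecast of 1.23 Å for O7-H7 is 0.21 Å longer than the calculated value.

H6 is the other hydrogen to look at. For it the calculation finds C6-H6 at 1.58 Å and C2-H6 at 1.50 Å. The motion across the saddle point belongs to a single imaginary frequency of 1110i cm-1. Within that motion, of the stretching of the four forming and breaking bonds in the imaginary mode, C6-H6 makes up 50%, and of the stretching of the four forming and breaking bonds in the imaginary mode, C2-H6 makes up 43%.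

Lengths say where the atoms are, and bond orders say how much bonding has changed. A word on terms: by bond order is meant the Wiberg bond order in the IAO basis, by charge the IAO charge, at B3LYP-D3(BJ)/def2-SVP. For the bonds to H6, C6-H6 stands at 60% of its change in bond order at the transition state, and C2-H6 stands at 46% of its change in bond order. For the bonds to H7, O7-H7 stands at 17% of its change in bond order, and O1-H7 stands at 16% of its change in bond order. As for the sequence of the two hydrogens, along the path C6-H6 changes before O7-H7, and along the path O1-H7 lags behind C2-H6. Over the whole set, on average the four forming and breaking bonds stand at 35% of their change in bond order at the transition state. Regarding the place of the saddle point on the path, the blind forecast that the transition state would be central does not hold: the saddle point is early.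

What remains is the energy. By way of convention, what follows is electronic energy at ωB97M-V/def2-TZVP on geometries from B3LYP-D3(BJ)/def2-SVP in the gas phase wherever nothing else is named, with each barrier counted from the minimum at the reactant end of the path. Between starting material and product the calculation gives a -23.9 kcal/mol reaction energy in electronic energy between the minima at the two ends of the path at ωB97M-V/def2-TZVP//B3LYP-D3(BJ)/def2-SVP in the gas phase. The height of the climb was evaluated with three methods on the same structures. The method used for the geometries yields a 38.2 kcal/mol barrier in electronic energy above the minimum at the reactant end of the path at B3LYP-D3(BJ)/def2-SVP in the gas phase. A second method returns a 44.8 kcal/mol barrier in electronic energy above the minimum at the reactant end of the path at M06-2X/def2-TZVP//B3LYP-D3(BJ)/def2-SVP in the gas phase. The third comes out with a 44.2 kcal/mol barrier in electronic energy above the minimum at the reactant end of the path at ωB97M-V/def2-TZVP//B3LYP-D3(BJ)/def2-SVP in the gas phase. Against that figure, the blind forecast of 33.0 kcal/mol for the barrier in electronic energy above the minimum at the reactant end of the path at ωB97M-V/def2-TZVP//B3LYP-D3(BJ)/def2-SVP in the gas phase lies 11.2 kcal/mol under the calculated value.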